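How high is the barrier to joining the substrate and the phenyltriazolylidene? The step as drawn is `C1(C(C(C)C)=CC(C([C@]2(CCCC(C)(C)[C@@H]2C[CH:1]=[O:8])C)=C1)=O)=O.C1CCC2N1[C:7]N(c1ccccc1)N=2.CO>>CC(C1C(=O)C=C(C(=O)C=1)[C@]1(CCCC([C@@H]1C[C@H:1]([c:7]1n2CCCc2n[n+]1-c1ccccc1)[O-:8])(C)C)C)C.CO`. The drawing shows an addition of an N-heterocyclic carbene to an aldehyde, with methanol beside the oxygen.

Read the left side of the drawing carefully. In the substrate, C1 is the aldehyde carbon: it carries one hydrogen, a double bond to O8 and a methylene group joined to the saturated ring. The other ring, with its two carbonyl groups and its isopropyl group, appears unchanged on both sides. In the phenyltriazolylidene, C7 is the carbene carbon, bonded to two nitrogens, and one of those nitrogens bears the phenyl group. The methanol is also unchanged on both sides.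

Now the right side. C1-C7 forms, and C1-O8 becomes single. As drawn, O8 carries a negative charge and the nitrogen with the phenyl group carries a positive charge. The product is drawn with one configuration at C1.

In what follows, the bond orders are Wiberg values, from GFN2-xTB. How close do C1 and C7 stand at the transition state, and how much of the new bond is there? What remains of the carbon-oxygen double bond?

The optimised structure has C1-C7 at 2.02 Å at the saddle point and a C1-C7 bond order of 0.41. For the same pair of atoms, the calculation also has C1-C7 of length 1.51 Å at the path's end. On the oxygen side, the saddle point shows a C1-O8 bond order of 1.54 at the saddle point.

Now to the energies: gas-phase free energy (298 K, 1 atm, low modes treated after Grimme) is meant, counted from the starting minimum; at the reactant end the molecules lie together as one complex. OrbMol v2 (a neural network potential) supplied both energies and geometries. The potential aims to copy ωB97M-V/def2-TZVPD. A small network taught on like steps at the potential's target DFT level adjusted the electronic energies and left the geometries unchanged. How high does the saddle point stand? This step has an activation barrier of 8.2 kcal/mol. And how do the two sides compare? Here the calculation gives an energy change of -3.6 kcal/mol between the minima at either end, with the products together as one complex. The barrier starts from a single arrangement and conformer of the partners, and a lower one is not ruled out. The drawing leaves out a hydrogen bond from a hydroxyl hydrogen of the methanol to O8, present at all three points. Thermal terms come from the potential without the correction.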